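`CC[N+:4](=[CH2:1])[O-:8].N#CC[CH:9]=[CH2:3]>>CC[N:4]1[CH2:1][C@@H:9](CC#N)[CH2:3][O:8]1`

`C=CC[N+:4](=[CH2:1])[O-:8].N#CC[CH:9]=[CH2:3]>>C=CC[N:4]1[CH2:1][C@@H:9](CC#N)[CH2:3][O:8]1`

One class holds both reactions shown: taken from left to right as drawn, either one is a 1,3-dipolar cycloaddition of a nitrone to an alkene.

The two reactions differ in one group: the ethyl member carries an ethyl group on N4 of its nitrone, and the allyl member carries an allyl group on that same atom. On the left-hand side of each reaction stand two molecules. One is the nitrone, in which N4 bears a formal positive charge and holds a double bond to the methylene carbon C1 and a single bond to O8, which bears a formal negative charge. The other is the alkene, whose C9 and C3 are joined by a double bond, with a cyanomethyl group on C9 and with C3 as the methylene end. On the right-hand side of each reaction stands one neutral molecule with a five-membered ring of N4, C1, C9, C3 and O8. Two bonds are new in it: C1-C9 forms and O8-C3 forms. C1-N4 drops to a single bond, and C9-C3 drops to a single bond. The formal charges on N4 and O8 are gone. In both members the changed group sits on N4, an atom whose bonds change: on the left-hand side on the charged nitrogen of the nitrone, on the right-hand side on the ring nitrogen between C1 and O8.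

The structures of reactants and products were optimised once, at B3LYP-D3(BJ)/def2-SVP, and both levels use them; what is compared throughout is the electronic reaction energy in the gas phase; a reaction energy is, for both members, the difference between the separate, relaxed molecules of the two sides, left-hand side subtracted from right-hand side; a difference of 1.0 kcal/mol or less is too close to call; above that, the lower reaction energy is the more negative or less positive one. Taken at B3LYP-D3(BJ)/def2-SVP, the reaction energy is -30.4 kcal/mol in the ethyl member's case and -31.3 kcal/mol in the allyl member's; with a difference of 0.9 kcal/mol no lower member is named. At B3LYP-D3(BJ)/def2-TZVP, -23.8 kcal/mol is computed as the reaction energy of the ethyl member, -24.9 kcal/mol as that of the allyl member: a difference of 1.1 kcal/mol, and the allyl member lies lower. On paper, the allyl member's reaction forwards and the ethyl member's backwards add up to an exchange, whose energy is the allyl member's reaction energy less the ethyl member's. The ethyl member's reaction energy shifts by +6.6 kcal/mol between B3LYP-D3(BJ)/def2-SVP and B3LYP-D3(BJ)/def2-TZVP; the allyl member's shifts by +6.4 kcal/mol; the difference between the two changes by 0.2 kcal/mol, from -0.9 kcal/mol to -1.1 kcal/mol. For 286 counted pairs from 353 reactions of the class, by size, reaction energies shift by 7.1 kcal/mol in the median and differences change by 0.6 kcal/mol; eight in ten differences change by no more than 1.1 kcal/mol; a lower member is named at B3LYP-D3(BJ)/def2-SVP in 195 pairs; at B3LYP-D3(BJ)/def2-TZVP that member stays lower in 176, gives way in none, and the call is too close in 19; this pair is one of the pairs counted for the class. If a further pair from the class is to be judged, the difference at B3LYP-D3(BJ)/def2-SVP serves as the estimate at B3LYP-D3(BJ)/def2-TZVP, to within 1.1 kcal/mol eight times out of ten; the ranking is kept in 176 of 195 ranked pairs; for a single reaction energy the median shift is 7.1 kcal/mol: at least twice a difference's 0.6 kcal/mol; agreement between the two settings is counted; the accuracy of either level is a separate matter. The rule, applied to this pair, misses by 0.2 kcal/mol, within the 1.1 kcal/mol allowed; and a ranking is possible at B3LYP-D3(BJ)/def2-TZVP (the allyl member lower) but not at B3LYP-D3(BJ)/def2-SVP.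

How often such an estimate holds was counted on some computed cases of the class; for further cases it may hold less often.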